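`CC[C@H:7]([CH:5]=[CH2:3])[O:4][C:1](C)=[CH2:6]`

What stays the same in both reactions? Nearly the whole molecule, so read the chain with me. C6 is a methylene end, double-bonded to C1, and C1 also carries a methyl group. C1 is bonded to O4, O4 to C7, C7 to C5, and C5 is double-bonded to the methylene end C3. In both reactions C6-C3 forms and O4-C7 breaks. C1-O4 rises to a double bond, and so does C7-C5, while C6-C1 and C5-C3 each drop to a single bond. At the transition state of both, the reacting atoms form a ring of six atoms, a chair. You can follow every label in `CC[C@H:7]([CH:5]=[CH2:3])[O:4][C:1](C)=[CH2:6]>>CC/[CH:7]=[CH:5]\[CH2:3][CH2:6][C:1](C)=[O:4]` and in `C[C:1]([O:4][C@H:7](c1ccccc1)[CH:5]=[CH2:3])=[CH2:6]>>C[C:1](=[O:4])[CH2:6][CH2:3]/[CH:5]=[CH:7]\c1ccccc1`.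

So what differs? One group, the one on C7: ethyl in `[CH2:3]=[CH:5][C@@H:7](CC)[O:4][C:1](=[CH2:6])C`, phenyl in `[CH2:3]=[CH:5][C@H:7]([O:4][C:1](=[CH2:6])C)c1ccccc1`. Notice where it sits. It stands directly on a reacting atom, an atom that loses its bond to O4 and gains a double bond to C5. What does that exchange do to the barrier? What happens at the transition state to the bond that C7 loses, and to the new bond at the other end of the chain?

Take the barrier now, and how to count it: what follows is electronic energy at ωB97M-V/def2-TZVP on geometries from B3LYP-D3(BJ)/def2-SVP in the gas phase wherever nothing else is named, with each barrier counted from the reactant at its lowest located minimum. What does the calculation say for this pair? From the ethyl member to the phenyl member the barrier in electronic energy above the reactant at its lowest located minimum at ωB97M-V/def2-TZVP//B3LYP-D3(BJ)/def2-SVP in the gas phase goes down by 2.4 kcal/mol, from 34.6 kcal/mol to 32.2 kcal/mol.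

Now turn to the transition states, and keep one convention in mind: by bond order is meant the Wiberg bond order in the IAO basis, at B3LYP-D3(BJ)/def2-SVP. The group stands on C7. The bond to ask about is O4-C7, and then you set C6-C3 beside it. Which of the two has come further in each member? O4-C7 is further along than C6-C3 at the transition state of the ethyl member, and O4-C7 is further along than C6-C3 at the transition state of the phenyl member. Compare the members bond by bond, and the two members are about the same in the mean share of their change in bond order that the two forming and breaking bonds have made, the share of its change in bond order that C6-C3 has made and the share of its change in bond order that O4-C7 has made, all at the transition state.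

How evenly do the bonds change? The synchronicity at the transition state of the phenyl member, 0.65, is smaller than that at the transition state of the ethyl member, 0.73. And where on the path does each saddle point stand? The transition state is central in both members.

Where does the step end? Each product is a ketone at C1, with the group now on the new double bond between C5 and C7. Comparing the two ends, the reaction energy in electronic energy between the separate, relaxed molecules of the two sides at ωB97M-V/def2-TZVP//B3LYP-D3(BJ)/def2-SVP in the gas phase for the phenyl member, -20.0 kcal/mol, is lower than that for the ethyl member, -18.8 kcal/mol.

Go back to the barriers for one final look, on the method that supplied the geometries: the barrier in electronic energy above the reactant at its lowest located minimum at B3LYP-D3(BJ)/def2-SVP in the gas phase for the phenyl member, 25.4 kcal/mol, is lower than that for the ethyl member, 28.6 kcal/mol.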